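Let us put the step on the board: `c1cncc2c1n[c:5](c(C)c2)[O-:3].c1cc(F)ccc1[CH2:6][Br:1]>>c1(ccc([CH2:6][O:3][c:5]2c(C)cc3c(ccnc3)n2)cc1)F.[Br-:1]`. The change drawn is an SN2 attack on an alkyl halide by an aryloxide.

The forecaster reasoned that the anionic oxygen O3 would attack C6 from the back as bromide left. It reasoned that the two partners would bind to each other ahead of the reaction and that this binding should count toward the climb. The forecaster thought the charge on that oxygen would spread into the ring nitrogen and the second ring. It judged that this would make O3 a fairly weak oxygen nucleophile. The forecaster expected the benzylic carbon to be open to attack. It expected the aryl ring to help the transition state by overlapping with the bonds that change. The forecaster assumed the para fluorine would have little net effect. It thought bromide would be an excellent leaving group. The forecaster reasoned that the spread charge should raise the barrier somewhat. It inferred a figure for the barrier from these points. The forecaster expected a strong new carbon-oxygen bond to make the step clearly exothermic. It concluded that the transition state should be early to moderately early. The forecaster expected the carbon-bromine bond to be stretched at that point. It expected the forming carbon-oxygen bond to be long there compared with its final length.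

Now we read the drawing again. The substrate carries its formal negative charge on O3, which is bonded to C5. The fluorobenzyl bromide has Br1 on the methylene carbon C6, and its ring bears a fluorine para to that carbon. As drawn, O3-C6 forms and C6-Br1 breaks. In the product O3 is bonded to both C5 and C6.

Both energies and geometries were taken from OrbMol v2, which is a neural network potential. For the energies, barriers count from the two partners' complex, in gas-phase free energy (298 K and 1 atm, low modes treated after Grimme), if nothing else is said.

How high is the climb? The calculation gives the step a barrier that comes to 14.3 kcal/mol. The blind guess of 11.0 kcal/mol for the barrier proved 3.3 kcal/mol too low. The path was followed from one starting conformer.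

Next we turn to the bonds themselves. Charges and Wiberg bond orders were taken from GFN2-xTB. We write up O3-C6 with a bond order of 0.30 at the saddle and C6-Br1 with a bond order of 0.48, and next to them C5-O3 with a bond order of 1.40. Charge is the next thing on the board: the substrate has given up charge at the transition state, and the fluorobenzyl bromide has taken up charge at the saddle point. Across the reacting carbon we draw an angle O3-C6-Br1 of 167° in the transition structure.

That leaves the distances. For the carbon-bromine bond we have C6-Br1 of length 1.98 Å in the path's first minimum and a C6-Br1 distance of 2.47 Å at the transition state. The forecast of 2.32 Å for C6-Br1 came out 0.15 Å too short. For the new carbon-oxygen bond we have O3-C6 at 1.44 Å at the path's product end and an O3-C6 distance of 2.06 Å at the saddle. The forecast of 2.03 Å for O3-C6 turned out 0.03 Å too short. The potential imitates ωB97M-V in def2-TZVPD.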